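`C[C@H]1[C@H]([N+](=O)[O-])[C@H:1]2[N:7]=[N:8][C@@H:9]1[CH:3]=[N:5]2`

Let's start with what sits where on the board. The two bridgehead carbons are C1 and C9, each carrying one hydrogen. C1 stands next to the ring carbon with the nitro group, and C9 stands next to the ring carbon with the methyl group. Three bridges join these two bridgeheads: the two doubly bonded nitrogens N7 and N8, the pair C3 and N5 with their carbon-nitrogen double bond, and the two substituted carbons.

We write the step as drawn: `C[C@H]1[C@H]([N+](=O)[O-])[C@H:1]2[N:7]=[N:8][C@@H:9]1[CH:3]=[N:5]2>>C[C@H]1[C@H]([N+](=O)[O-])[CH:1]=[N:5][CH:3]=[CH:9]1.[N:8]#[N:7]`. As drawn, from left to right, this step is a retro-Diels-Alder loss of dinitrogen from the bridged adduct of an azine and an alkene or allene.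

Reading the two sides, we see that C9-N8 and N7-C1 break, and the two nitrogens leave as dinitrogen. C1-N5 rises to a double bond, C9-C3 rises to a double bond, N7-N8 rises to a triple bond, and N5-C3 drops to a single bond. The saddle point and the minima on both sides were optimised at B3LYP-D3(BJ)/def2-SVP, and every other level we use is a single point on those geometries.

Our questions are now on the board. How high is the barrier at the geometry's own level? How far does the number differ at each of the other levels? And what does the energy of the whole step come to at each of them?

Energies are given in electronic energy at B3LYP-D3(BJ)/def2-SVP in the gas phase and a barrier is counted from the reactant at its lowest located minimum, unless something else is named.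

We take the shifts before the barriers themselves, one level after another. Two of the levels share a basis set, and we begin with them. With B3LYP-D3(BJ)/def2-SVP as the reference, B3LYP/6-31G(d)//B3LYP-D3(BJ)/def2-SVP moves the barrier, counted from the reactant at its lowest located minimum, by no more than 0.5 kcal/mol, in electronic energy in the gas phase: the two values count as about the same. Next on the board, with B3LYP-D3(BJ)/def2-SVP as the reference, B3LYP-D3(BJ)/6-31G(d)//B3LYP-D3(BJ)/def2-SVP moves the barrier, counted from the reactant at its lowest located minimum, by no more than 0.1 kcal/mol, in electronic energy in the gas phase: the two values count as about the same. We move on to a third level: with B3LYP-D3(BJ)/def2-SVP as the reference, M06-2X/def2-TZVP//B3LYP-D3(BJ)/def2-SVP gives a barrier, counted from the reactant at its lowest located minimum, that is 2.3 kcal/mol higher, in electronic energy in the gas phase. The remaining level shares its basis set with the geometry's own level, and with B3LYP-D3(BJ)/def2-SVP as the reference, ωB97X-D/def2-SVP//B3LYP-D3(BJ)/def2-SVP gives a barrier, counted from the reactant at its lowest located minimum, that is 5.1 kcal/mol higher, in electronic energy in the gas phase.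

Now we write down the barriers themselves, in the same order, with the geometry's own level at the head of the row. Level after level on the same structures (the saddle point and the minima on both sides, from B3LYP-D3(BJ)/def2-SVP), the barrier in electronic energy above the reactant at its lowest located minimum in the gas phase reads 7.3 kcal/mol at B3LYP-D3(BJ)/def2-SVP, 6.8 kcal/mol at B3LYP/6-31G(d), 7.2 kcal/mol at B3LYP-D3(BJ)/6-31G(d), 9.6 kcal/mol at M06-2X/def2-TZVP and 12.4 kcal/mol at ωB97X-D/def2-SVP.

We turn to the energy of the whole step, from the bridged reactant to the six-membered ring and dinitrogen. For the reference, the calculation gives a -31.5 kcal/mol reaction energy at B3LYP-D3(BJ)/def2-SVP in the gas phase, in electronic energy, between the separate, relaxed molecules of the two sides. Next in the row comes a -35.0 kcal/mol reaction energy at B3LYP/6-31G(d)//B3LYP-D3(BJ)/def2-SVP in the gas phase, in electronic energy, between the separate, relaxed molecules of the two sides. Beside it we write a -29.6 kcal/mol reaction energy at B3LYP-D3(BJ)/6-31G(d)//B3LYP-D3(BJ)/def2-SVP in the gas phase, in electronic energy, between the separate, relaxed molecules of the two sides. The third entry is a -36.8 kcal/mol reaction energy at M06-2X/def2-TZVP//B3LYP-D3(BJ)/def2-SVP in the gas phase, in electronic energy, between the separate, relaxed molecules of the two sides. The row closes with a -29.6 kcal/mol reaction energy at ωB97X-D/def2-SVP//B3LYP-D3(BJ)/def2-SVP in the gas phase, in electronic energy, between the separate, relaxed molecules of the two sides.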